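Question: what barrier does the step `[H]/[C-:8]=[O+:3]\[H].COC(C)(O)O[CH3:5]>>COC(C)(O)O[CH2:5][CH2:8][OH:3]` have at each of three levels of theory, and how far does each single-point barrier lie from the barrier at the level of the geometries?

Answer: in one reactant, C8 carries one hydrogen and a formal negative charge, and a double bond joins it to O3, which carries the other hydrogen and a formal positive charge. In the other reactant, C5 is the carbon of a methoxy group, and H5 is one of its three hydrogens. The oxygen on C5 leads to a central carbon that also bears a methyl group, a hydroxyl group and a second methoxy group.

Across the arrow, C5-H5 breaks, C8-H5 forms and C5-C8 forms, while C8-O3 drops to a single bond. O3 keeps its hydrogen, so the product has a hydroxyl group on C8.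

The saddle point of this step and the minima on both sides were optimised at B3LYP-D3(BJ)/def2-SVP, and every other level is a single point on those geometries. At the saddle point, three of the four named atoms form a ring, and a bond that changes lies outside it.

How high is the barrier at the level of the geometries? What do the two single-point levels give? How far does each lie from the value at the level of the geometries?

The level is B3LYP-D3(BJ)/def2-SVP in the gas phase and the energies are given in electronic energy, unless something else is named; a barrier is counted from the separated molecules.

The level of the geometries gives a barrier in electronic energy above the separated molecules at B3LYP-D3(BJ)/def2-SVP in the gas phase that comes to 2.4 kcal/mol. The first of the single-point levels yields a barrier in electronic energy above the separated molecules at M06-2X/def2-TZVP//B3LYP-D3(BJ)/def2-SVP in the gas phase that comes to 12.6 kcal/mol. The second comes out with a barrier in electronic energy above the separated molecules at ωB97M-V/def2-TZVP//B3LYP-D3(BJ)/def2-SVP in the gas phase that comes to 13.7 kcal/mol.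

Now the shifts against the level of the geometries, in the same order. For the first single-point level, going from B3LYP-D3(BJ)/def2-SVP to M06-2X/def2-TZVP//B3LYP-D3(BJ)/def2-SVP, in electronic energy in the gas phase, raises the barrier, counted from the separated molecules, by 10.2 kcal/mol. For the second, going from B3LYP-D3(BJ)/def2-SVP to ωB97M-V/def2-TZVP//B3LYP-D3(BJ)/def2-SVP, in electronic energy in the gas phase, raises the barrier, counted from the separated molecules, by 11.3 kcal/mol.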